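`CO[C:6]1=[N:8][C@H:3](c2cc(F)cc(F)c2)[CH2:5]1>>CO[C:6](/[N:8]=[CH:3]/c1cc(F)cc(F)c1)=[CH2:5]`

`CO[C:6]1=[N:8][C@H:3](C2OCCO2)[CH2:5]1>>CO[C:6](/[N:8]=[CH:3]/C1OCCO1)=[CH2:5]`

One class holds both reactions shown: taken from left to right as drawn, either one is a four-electron ring opening of a 1-azetine.

The single change between the two reactions is the group on C3: a 3,5-difluorophenyl ring in the 3,5-difluorophenyl member, a 1,3-dioxolan-2-yl ring in the 1,3-dioxolan-2-yl member. On the left-hand side of each reaction stands a four-membered ring of one nitrogen and three carbon atoms. Its ring atoms, in sequence, are C3, C5, C6 and N8, with a double bond between C6 and N8, a methoxy group on C6, and a hydrogen and the varied group on C3. On the right-hand side stands an open chain in which C5 is a terminal methylene carbon and N8 links C6 to C3. The right-hand side has two double bonds that the left-hand side lacks, one between C5 and C6 and one between N8 and C3. Gone are the C5-C3 bond, so the ring no longer exists, and the double bond between C6 and N8, which drops to a single bond. The varied group sits directly on C3, an atom whose bonds change, on both sides. In the 3,5-difluorophenyl member, C3 holds a carbon of the benzene ring, and the two fluorine atoms stand further off, at the meta positions. In the 1,3-dioxolan-2-yl member, C3 holds the ring carbon that lies between the two oxygen atoms, and these oxygen atoms stand further off.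

Reactants and products keep the structures optimised at B3LYP-D3(BJ)/def2-SVP, at whichever level their energy is computed; only the level changes; the reaction energies stay electronic and in the gas phase; a reaction energy is, for both members, the difference between the reactant and the product, each at its lowest located minimum, left-hand side subtracted from right-hand side; lower means more negative or less positive, and a lower member is named only where the two differ by more than 1.0 kcal/mol.

The 3,5-difluorophenyl member has a reaction energy of -5.1 kcal/mol at B3LYP-D3(BJ)/def2-SVP, the 1,3-dioxolan-2-yl member one of 4.5 kcal/mol, so that the 3,5-difluorophenyl member lies 9.6 kcal/mol lower.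

At ωB97M-V/def2-TZVP the 3,5-difluorophenyl member shows a reaction energy of 2.1 kcal/mol, the 1,3-dioxolan-2-yl member one of 9.1 kcal/mol: a difference of 7.0 kcal/mol, and the 3,5-difluorophenyl member lies lower.

The difference, the 1,3-dioxolan-2-yl member's reaction energy less the 3,5-difluorophenyl member's, is itself a reaction energy: that of a formal exchange, the 1,3-dioxolan-2-yl member's reaction run forwards and the 3,5-difluorophenyl member's run backwards.

Between B3LYP-D3(BJ)/def2-SVP and ωB97M-V/def2-TZVP the shifts in reaction energy are +7.2 kcal/mol for the 3,5-difluorophenyl member, +4.6 kcal/mol for the 1,3-dioxolan-2-yl member: the difference goes from +9.6 kcal/mol to +7.0 kcal/mol, a change of 2.6 kcal/mol.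

Within the class (399 counted pairs from 336 reactions), one reaction energy shifts by 5.2 kcal/mol and a pair's difference by 0.8 kcal/mol (median sizes); in eight pairs out of ten the difference changes by 1.6 kcal/mol at most; a lower member is named at B3LYP-D3(BJ)/def2-SVP in 308 pairs; at ωB97M-V/def2-TZVP that member stays lower in 261, gives way in none, and the call is too close in 47; this pair was itself counted.

For one more pair from the class, the difference at B3LYP-D3(BJ)/def2-SVP serves as the estimate at ωB97M-V/def2-TZVP, to within 1.6 kcal/mol eight times out of ten; the lower member stays the lower in 261 of 308 pairs that can be ranked; for a single reaction energy the median shift is 5.2 kcal/mol, two times the difference's 0.8 kcal/mol or more; what is measured is the change of level, not the error of either level.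

For this pair the rule is off by 2.6 kcal/mol, a miss outside the 1.6 kcal/mol that covers eight pairs in ten; the ranking is the same both times: the 3,5-difluorophenyl member lies lower at B3LYP-D3(BJ)/def2-SVP and at ωB97M-V/def2-TZVP.

How often such an estimate holds was counted on some computed cases of the class; for further cases it may hold less often.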